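How far along its path does the saddle point lie when this dioxazolone gives up carbon dioxide, and where does that stand among steps of the same class?

Let us begin with what the drawing itself offers, the groups on and next to the reacting atoms: `O=[c:4]1[o:5][n:1][c:9](-[c:3]2ccc(-c3cccc(F)c3)cc2)[o:6]1>>O=[C:4]=[O:5].Fc1cccc(-c2cc[c:3]([N:1]=[C:9]=[O:6])cc2)c1`. The reactant is built on a five-membered ring of two carbons, two oxygens and one nitrogen. C9 carries an aryl group, attached through C3, and C3 is a carbon of a benzene ring. At the position para to C3, that benzene ring bears a second phenyl ring, with a fluorine meta to the link between the two. C4 is a carbonyl carbon, flanked by O5 and O6. N1 is bonded to O5 and to C9 and carries no substituent. O6 joins C9 to C4. The biaryl unit on C9 and the carbonyl oxygen on C4 are therefore the only groups on the ring.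

The step drawn here, read from left to right, is a loss of carbon dioxide from a dioxazolone to an isocyanate (the Lossen type).

Now read across the arrow, atom by atom. The products are carbon dioxide, `O=[C:4]=[O:5]`, and the isocyanate `[O:6]=[C:9]=[N:1][c:3]1ccc(-c2cccc(F)c2)cc1`. On the left, C3 is bonded to C9; on the right, it is bonded to N1. The aryl group has therefore moved from a ring carbon to the neighbouring ring nitrogen: C3-N1 forms and C3-C9 breaks. The ring opens in two places: N1-O5 breaks and C4-O6 breaks. This cuts C4 loose with O5 and its carbonyl oxygen, and these three atoms make up the carbon dioxide, in which O5-C4 rises to a double bond. The other fragment keeps N1, C9 and O6, and there C9-O6 rises to a double bond, giving the chain of C3, N1, C9 and O6 in the isocyanate. The fluorine and the second phenyl ring are carried along unchanged on the aryl group. One bond forms and three break in this step, and those four bonds are the ones to watch along the path.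

Counted from the minimum at the reactant end of the path, the energies are electronic, at B3LYP-D3(BJ)/def2-SVP in the gas phase; how far a bond has come is measured by the share made of its change in Wiberg bond order from end to end of the path. The barrier comes to 42.1 kcal/mol, the reaction energy to -45.7 kcal/mol. The saddle point in numbers: C3-N1 2.14 Å (bond order 0.18), C3-C9 1.53 Å (bond order 0.85), N1-O5 1.94 Å (bond order 0.35) and C4-O6 2.07 Å (bond order 0.23). On the mean the four forming and breaking bonds have come 45% of their way at the saddle point; the 65 steps of its class computed alike show a median of 45%, eight of ten between 44% and 46%: this step lies at that median. Up to a reaction energy of -46.0 kcal/mol, their median, these steps make up the more downhill half, with saddle points at a median of 45%; the other half at 46%: within a point of each other: in this class the two halves do not part; this step is of the less downhill half. Three classes computed alike, in the order of their median reaction energies, each with that median and with the median of how far the bonds have come at its saddle points: this step's own class, 65 steps: -46.0 kcal/mol, 45%; 209 steps of the kind a four-electron ring opening of a 2H-oxete: -27.6 kcal/mol, 48%; 46 steps of the kind a 1,3-shift of a silyl group from nitrogen to oxygen: +9.2 kcal/mol, 51%. In this step's class the bonds have come within one point of the class's median in eight of ten or more of the steps: so much to allow for on a next step of the class.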